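How does the allyl group get from boron to carbon in this adduct, and what does the path look like on the way?

Let us start with the drawing: `C[N+:5]([B-:2](F)(F)[CH2:6][C:7](c1ccc(F)cc1)=[CH2:4])=[CH2:3]>>C[N:5]([B:2](F)F)[CH2:3][CH2:4][C:7](c1ccc(F)cc1)=[CH2:6]`. On the left, B2 carries two fluorine atoms and the methylene carbon C6, it is bonded to N5, and it has a formal negative charge. N5 bears a methyl group and the formal positive charge, and it is double-bonded to the methylene end C3. From C6 the chain runs to C7, which carries the fluorophenyl ring and a double bond to the methylene end C4. On the right, the drawing has no formal charges, C3 is bonded to C4, and C6 stands as a methylene end on C7.

So C4-C3 forms and C6-B2 breaks. C7-C6 rises to a double bond, while C4-C7 and N5-C3 each drop to a single bond. Count the atoms from B2 through C6, C7, C4 and C3 to N5 and back to B2, and you have six.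

As drawn, from left to right, this step is a transfer of the allyl group from boron to the imine carbon within the adduct of an allylborane with an imine, over a ring of six, giving an aminoborane.

We need two conventions for the walk along the path. Unless something else is named, an energy here is an electronic energy at B3LYP-D3(BJ)/def2-SVP in the gas phase and a barrier is counted from the minimum at the reactant end of the path. For the bonds, the bond orders are of Wiberg's kind, in the IAO basis and the charges are IAO charges.

Keep your eye on C4 and C3, and on C6 and B2: 1% into the stretch of the path in which the bonds change, the electronic energy at B3LYP-D3(BJ)/def2-SVP in the gas phase stands at 0.8 kcal/mol above the minimum at the reactant end of the path; C4-C3 is 2.62 Å long (bond order 0.12), C6-B2 is 1.67 Å long (0.81).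

Where does the transition state lie? The transition state comes at 34% of the stretch of the path in which the bonds change. There the reacting atoms form a ring of six atoms, in the shape of a chair.

How high does that point stand? The calculation gives a 3.2 kcal/mol barrier above the minimum at the reactant end of the path, in electronic energy at B3LYP-D3(BJ)/def2-SVP in the gas phase. Beside it stands a 6.5 kcal/mol barrier above the minimum at the reactant end of the path, in electronic energy at ωB97M-V/def2-TZVP//B3LYP-D3(BJ)/def2-SVP in the gas phase.

Now set the two drawn bonds against each other. Do C4-C3 and C6-B2 change together or one after the other? Along the path C4-C3 changes before C6-B2. At what place does each reach half of its change? C4-C3 reaches half of its change at 40% of the stretch of the path in which the bonds change, and C6-B2 reaches half of its change at 59% of that stretch.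

Which of the two has come further at the transition state? At the transition state, C6-B2 is less advanced than C4-C3. And how far have both come there? At the transition state the two forming and breaking bonds stand, on average, at 30% of their change in bond order; under 40% counts as early and over 60% as late, so it is early; the per cent of the stretch measures something else, the place on the way.

The path has a single stage.

Now look again at C4-C3 and C6-B2: 97% into the stretch of the path in which the bonds change, the electronic energy at B3LYP-D3(BJ)/def2-SVP in the gas phase stands at 18.3 kcal/mol below the minimum at the reactant end of the path; C4-C3 is 1.56 Å long (bond order 0.96), C6-B2 is 2.51 Å long (0.08).

From the point at 97% of that stretch the energy has 5.1 kcal/mol yet to fall to the minimum at the product end of the path. The step as drawn has a reaction energy of -23.4 kcal/mol between the minima at the two ends of the path, in electronic energy at B3LYP-D3(BJ)/def2-SVP in the gas phase.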